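I start with the ring of five atoms where the bonds change, and I read it from the drawing: `C[N-:7][N+:9]#[C:5]C#N.[CH2:8]=[O:3]>>C[N:7]1[N:9]=[C:5](C#N)[O:3][CH2:8]1`. N7, N9, C5, O3 and C8 make up that ring. The step drawn here, read from left to right, is a 1,3-dipolar cycloaddition of a nitrile imine to a carbonyl group. C5 bonds to O3 and N7 bonds to C8. So two bonds form, C5-O3 and N7-C8. O3-C8 drops to a single bond. C5-N9 is drawn triple on the left and double on the right. The methyl group stays on N7 and the cyano group stays on C5. The formal charges on N7 and N9 are gone in the drawn product.

What, then, is the barrier of this step? Which kind of energy do I count in? From which zero do I count? I settle the ground before I take any number. The setting, unless another is named: electronic energy, ωB97M-V/def2-TZVP//B3LYP-D3(BJ)/def2-SVP, the gas phase, with a barrier measured from the separated molecules. I take that as my reference and write down a 5.6 kcal/mol barrier at ωB97M-V/def2-TZVP//B3LYP-D3(BJ)/def2-SVP in the gas phase, in electronic energy, above the separated molecules.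

Now I go through the kinds of energy, one at a time. Zero-point energy is the vibrational energy a molecule keeps even in its lowest vibrational state. With that term included, I have a 7.5 kcal/mol barrier at ωB97M-V/def2-TZVP//B3LYP-D3(BJ)/def2-SVP in the gas phase, in electronic energy with zero-point energy, above the separated molecules. Enthalpy comes next, and I write a 6.5 kcal/mol barrier at ωB97M-V/def2-TZVP//B3LYP-D3(BJ)/def2-SVP in the gas phase, in enthalpy, above the separated molecules. Free energy is the next kind, with an 18.4 kcal/mol barrier at ωB97M-V/def2-TZVP//B3LYP-D3(BJ)/def2-SVP in the gas phase, in free energy (harmonic, 1 atm), above the separated molecules. Then I treat the low modes, and the calculation gives an 18.4 kcal/mol barrier at ωB97M-V/def2-TZVP//B3LYP-D3(BJ)/def2-SVP in the gas phase, in free energy (low modes after Grimme, 1 atm), above the separated molecules. Now I switch the standard state. The harmonic treatment gives a 16.5 kcal/mol barrier at ωB97M-V/def2-TZVP//B3LYP-D3(BJ)/def2-SVP in the gas phase, in free energy (harmonic, 1 M), above the separated molecules. The low-mode treatment gives a 16.6 kcal/mol barrier at ωB97M-V/def2-TZVP//B3LYP-D3(BJ)/def2-SVP in the gas phase, in free energy (low modes after Grimme, 1 M), above the separated molecules.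

Now I move the zero. The two partners form a complex at the reactant end of the path, and I count from that minimum. From there I find an 8.9 kcal/mol barrier at ωB97M-V/def2-TZVP//B3LYP-D3(BJ)/def2-SVP in the gas phase, in electronic energy, above the complex of the two partners. The free energy from that complex comes to a 13.2 kcal/mol barrier at ωB97M-V/def2-TZVP//B3LYP-D3(BJ)/def2-SVP in the gas phase, in free energy (harmonic, 1 atm), above the complex of the two partners. How far apart do the two zeros lie? Counted from the complex of the two partners the barrier in electronic energy at B3LYP-D3(BJ)/def2-SVP in the gas phase is 4.5 kcal/mol higher than counted from the separated molecules. Keep basis-set superposition in mind: with a double-zeta basis, partners that sit close use each other's basis functions, so the complex and the saddle point both come out a few kcal/mol too low relative to the separated molecules.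

Where does the step lead? I reach a -47.5 kcal/mol reaction energy at B3LYP-D3(BJ)/def2-SVP in the gas phase, in electronic energy, between the minima at the two ends of the path. I also reach a -56.7 kcal/mol reaction energy at ωB97M-V/def2-TZVP//B3LYP-D3(BJ)/def2-SVP in the gas phase, in electronic energy, between the minima at the two ends of the path.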